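What sits next to the metal? I read it off this step: `O=C(CCCCC[C:6](c1ncco1)=[O:2])[NH:5]c1ccc(Cl)cc1.[RuH:8]<-1<-2<-3<-4<-56(<-[cH]7[c]1([cH]5[c]2([cH]4[c]73C)C)C)<-[NH2:7]CC[N]6S(=O)(c1ccc(C)cc1)=[O:4]>>O=C(CCCCC[C@@H:6](c1ncco1)[OH:2])[NH:5]c1ccc(Cl)cc1.[Ru:8]<-1<-2<-3<-4<-56([N](S(=[O:4])(=O)c7ccc(C)cc7)CC[NH:7]6)<-[cH]6[c]1(C)[cH]2[c]5(C)[cH]4[c]63C`. The ligands on Ru8 at the start include mesitylene and a tosylated ethylenediamine. An arrow marks a ligand atom that lends electrons to the metal, and arrows from neighbouring carbons stand for one side-on hold. H8 sits on Ru8, and N7, bonded to Ru8, carries H7. What happens here is the reduction of a carbonyl group by a ruthenium hydride and the amine bound beside it. The partner is a ketone: C6 holds O2 and an oxazole ring, and a chain of methylene groups runs from C6 to a chlorinated anilide, whose nitrogen carries H5. The energies and structures were taken from OrbMol v2 (a neural network potential). O4 is a sulfonyl oxygen of the tosyl group. In the drawing C6-H8 and O2-H7 form, and Ru8-H8 and N7-H7 break. At the start and at the end the two molecules lie together as one complex.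

The forecaster saw the drawing, the kind of step, the method and a note on the starting form, and no number. The forecaster pictured H8 pushed toward C6 while H7 went to O2, in one concerted motion outside the metal's inner sphere. It judged the ketone strongly activated, because the electron-poor oxazole ring lowered the carbonyl acceptor orbital, and it reasoned that the electron-rich methylated arene made the hydride a better donor. It expected the tosyl group to acidify H7, and it expected H5 to hold onto O4 throughout, with that anchor largely cancelling in the energy differences. It reasoned that a start already held by hydrogen bonds, with modest charge separation, left only a small climb. It placed the saddle point early to middling, with hydride transfer leading and H8 still near the metal. It judged the overall step mildly downhill, the carbonyl gaining a strong carbon-hydrogen bond while the amido metal drew help from nitrogen donation and from the alcohol's hydrogen bond.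

Now the computed path. In the arrangement computed, the aromatic ring on C6 faces the ring ligand of Ru8. Ru8, H8, C6, O2, H7 and N7 make one loop. The hydride still bridges metal and carbon at the saddle point, nearer to carbon, while the proton is on the move. I look at the hydride first. C6-H8 reads 1.25 Å at the saddle point, and at the saddle point Ru8-H8 measures 1.97 Å. I hold those lengths against the forecast. For C6-H8 at the saddle the guess was 1.62 Å, 0.37 Å too long. The guess for Ru8-H8 at the saddle, 1.71 Å, ended up 0.26 Å too short. Then the proton. At the saddle point O2-H7 measures 1.40 Å, and N7-H7 reads 1.13 Å in the transition state. I check the frame around the moving pair. O2-C6 reads 1.31 Å at the saddle point, and Ru8-N7 is 2.10 Å at the saddle point. The angle Ru8-H8-C6 is 143° at the transition state, and the angle N7-H7-O2 measures 165° at the saddle. I turn to the far end of the ketone. Before the step the contact H5···O4 is 1.9 Å, at the saddle point 1.9 Å, after the step 2.0 Å. No bond lengths are given for the start and the end, as too few were checked. Zero-point energy is left out of the electronic energies, and a hydrogen moves in this step. OrbMol v2 imitates ωB97M-V/def2-TZVPD, and a small network taught at this level on like steps corrected the electronic energies. Now the energies. Values are gas-phase electronic energy, counted from the starting minimum. The step demands a climb of 18.7 kcal/mol to the saddle point. The start is one located arrangement of the partners, in one conformer, which need not be the lowest. Counted from the start, the final form is 3.8 kcal/mol higher. On the barrier the forecaster gave 7.0 kcal/mol, which is 11.7 kcal/mol too low. The forecast of -3.0 kcal/mol for the end minus the start came out 6.8 kcal/mol too low. The path runs through to the alcohol, and it is less sure that no ion pair, with the hydride alone moved, lies on the way behind a saddle point of its own. Only this step of the cycle was calculated.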